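`CC(=O)N1[CH2:3][CH:4]=[C:6]([Si](C)(C)C)[CH2:8]1`

Start with what you can read off the drawing. The ring has five members, and its nitrogen carries an acetyl group. That nitrogen is bonded to C3 and to C8, the two carbons that hold the departing hydrogens: H3 on C3, H8 on C8. Between them lie C4 and C6, joined by a double bond, and C6 bears a trimethylsilyl group, so C8 stands right next to the carbon that holds the silicon. Write the step down: `CC(=O)N1[CH2:3][CH:4]=[C:6]([Si](C)(C)C)[CH2:8]1>>CC(=O)n1[cH:3][cH:4][c:6]([Si](C)(C)C)[cH:8]1.[H][H]`. The step drawn here, read from left to right, is a loss of dihydrogen from a five-membered ring (a 1,4-elimination across the ring). Which bonds must change? H3-C3 and C8-H8 break, and H3-H8 forms.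

What would you expect from these structures alone? The forecaster reasoned that the cost would lie in breaking two carbon-hydrogen bonds while the two hydrogens join. It thought that the acetyl group would also stiffen the ring. The forecaster argued that the trimethylsilyl group on C6 would stabilise positive charge building on C8, but was probably mistaken, since the carbon-silicon bond lies in the ring plane, poorly aligned for the usual β-silicon effect. It expected C8-H8 to loosen first and H3-C3 to lag. Both changes should still belong to a single concerted event with one transition state and no intermediate. The forecaster judged that this transition state would sit at the centre of the path because the bond between the hydrogens should already be forming there.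

Now follow the path from the reactant end. The setting, unless another is named: electronic energy, B3LYP-D3(BJ)/def2-SVP, the gas phase, with a barrier measured from the minimum at the reactant end of the path. Bond orders are Wiberg bond orders in the IAO basis. Where does the transition state lie? The transition state lies at 36% of the stretch of the path in which the bonds change. Look there at H3-H8, H3-C3 and C8-H8. 36% of the way along the stretch of the path in which the bonds change, the electronic energy at B3LYP-D3(BJ)/def2-SVP in the gas phase lies 57.1 kcal/mol above the minimum at the reactant end of the path; H3-H8 measures 1.09 Å (bond order 0.40), H3-C3 measures 1.52 Å (0.47), C8-H8 measures 1.50 Å (0.48).

How high is that climb? The calculation gives a barrier that comes to 59.8 kcal/mol in electronic energy above the minimum at the reactant end of the path at ωB97M-V/def2-TZVP//B3LYP-D3(BJ)/def2-SVP in the gas phase. The path itself carries a barrier that comes to 57.1 kcal/mol in electronic energy above the minimum at the reactant end of the path at B3LYP-D3(BJ)/def2-SVP in the gas phase. The blind forecast of 45.0 kcal/mol for the barrier in electronic energy above the minimum at the reactant end of the path at B3LYP-D3(BJ)/def2-SVP in the gas phase turned out 12.1 kcal/mol too low.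

Concerning the place of this saddle point, the blind forecast that the transition state would be central holds: judged by how far the bond changes have come at the transition state, 46% on average (under 40% early, over 60% late), the transition state is central; the per cent of the stretch says where it lies on the way, which is another measure. Do H3-C3 and C8-H8 change together or one after the other? The blind forecast that C8-H8 would change before H3-C3 along the path does not hold: along the path H3-C3 and C8-H8 change together. For the bond between the hydrogens, along the path H3-C3 and H3-H8 change together, and along the path C8-H8 and H3-H8 change together. H3-C3 and C8-H8 are about equally far along at the transition state. And the overall course? The blind forecast that the path would run in one stage holds: along the path the bonds change in one stage.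

Now look at H3-H8 on the other side of the saddle point. 98% of the way along the stretch of the path in which the bonds change, the electronic energy at B3LYP-D3(BJ)/def2-SVP in the gas phase lies 27.4 kcal/mol above the minimum at the reactant end of the path; H3-H8 measures 0.77 Å (bond order 0.93), H3-C3 measures 2.13 Å (0.04), C8-H8 measures 2.11 Å (0.05). The point at 98% of that stretch is not the path's end: its energy stands 13.8 kcal/mol above the minimum at the product end of the path. The step comes with a reaction energy that comes to 13.6 kcal/mol in electronic energy between the minima at the two ends of the path at B3LYP-D3(BJ)/def2-SVP in the gas phase.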